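Seen cold, the structures `N#CC[C:7]1=[CH:1][C@H:9]([SiH3:5])[CH:3]=[CH:4]1>>N#CC[C:7]1=[CH:4][C@@H:3]([SiH3:5])[CH:9]=[CH:1]1` draw the eye to a silyl group on the one saturated carbon of a five-membered carbon ring. As drawn, from left to right, this step is a [1,5]-sigmatropic shift of a silyl group around a cyclopentadiene ring. Around the ring run C7, C1, C9, C3 and C4, and the saturated carbon is C9 on the left and C3 on the right. Read off the drawing, Si5-C9 breaks and Si5-C3 forms, while C9-C1 and C4-C7 each rise to a double bond and C3-C4 and C7-C1 each drop to a single bond. The cyanomethyl group stands on C7 on both sides, and C7 is double-bonded to C1 on the left and to C4 on the right.

The forecaster reasoned that a soft, polarizable silicon with long bonds would bridge C9 and C3 comfortably in a three-centre transition state. The forecaster expected the shift to need a barrier below what a carbon or hydrogen migration would need. The forecaster judged that the cyanomethyl group would lie outside the three-centre array, and that its pull would be relayed only weakly through one methylene. The forecaster concluded that this remote group would neither help nor hinder the bridge. The forecaster pictured a symmetric bridged arrangement with silicon nearly equidistant from C3 and C9, and it concluded that the transition state would be central. The forecaster reasoned that each partial bond would be stretched beyond a normal silicon-carbon single bond, and that any asymmetry between the two would be small.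

The optimised saddle point carries a single imaginary frequency of 359i cm-1, and the path runs in one stage. For the bond that breaks, the calculation has an Si5-C9 distance of 1.92 Å at the reactant end of the path and an Si5-C9 distance of 2.16 Å at the transition state. The forecast of 2.33 Å for Si5-C9 came out 0.17 Å too long. For the bond that forms, the optimised structures give an Si5-C3 distance of 1.92 Å at the product end of the path and an Si5-C3 distance of 2.16 Å at the transition state. The forecast of 2.35 Å for Si5-C3 came out 0.19 Å too long. Si5-C3 at the transition state, 2.16 Å, and Si5-C9, 2.16 Å, are about the same.

Next come the electrons. Bond orders are Wiberg bond orders in the IAO basis and charges are IAO charges, at B3LYP-D3(BJ)/def2-SVP. The computed charges begin with -0.35 e on C9 at the reactant end of the path, -0.15 e on C3 and 0.65 e on Si5. The saddle point has -0.24 e on C9 at the transition state, -0.24 e on C3 and 0.68 e on Si5. On the silicon, the same structure shows an Si5-C9 bond order of 0.42 and an Si5-C3 bond order of 0.42. Inside the ring, one pair of bonds has a C9-C1 bond order of 1.34 and a C3-C4 bond order of 1.34. The other pair has a C4-C7 bond order of 1.42 and a C7-C1 bond order of 1.42. Counted from end to end of the path, Si5-C9 stands at 50% of its change in bond order, and Si5-C3 stands at 50% of its change in bond order. The two bonds stand at a synchronicity of 1.00 at the transition state. Si5-C9 makes up 50% of the stretching of the two forming and breaking bonds in the imaginary mode, and Si5-C3 makes up 50% of the stretching of the two forming and breaking bonds in the imaginary mode. On the look of the saddle region, the blind forecast that the transition state would be central holds: the saddle point is central.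

That leaves the energies. Unless something else is named, an energy here is an electronic energy at ωB97M-V/def2-TZVP on geometries from B3LYP-D3(BJ)/def2-SVP in the gas phase, and a barrier is counted from the reactant at its lowest located minimum. The step as a whole carries a 0.0 kcal/mol reaction energy in electronic energy between the separate, relaxed molecules of the two sides at ωB97M-V/def2-TZVP//B3LYP-D3(BJ)/def2-SVP in the gas phase. The climb comes out as a 13.4 kcal/mol barrier in electronic energy above the reactant at its lowest located minimum at ωB97M-V/def2-TZVP//B3LYP-D3(BJ)/def2-SVP in the gas phase. The blind forecast of 14.0 kcal/mol for the barrier in electronic energy above the reactant at its lowest located minimum at ωB97M-V/def2-TZVP//B3LYP-D3(BJ)/def2-SVP in the gas phase came out 0.6 kcal/mol too high, which counts as a hit.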